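Before any numbers, look at what hangs on the reacting atoms. The first partner is `CC[N+:7](=[CH2:6])[O-:3]`: N7 carries an ethyl group and a formal positive charge, O3 sits on N7 and carries a formal negative charge, and C6 is a methylene end, double-bonded to N7. The second partner is `Clc1ccc([C:4]#[CH:8])cc1`: C4 is the alkyne carbon that bears the chlorophenyl ring, with the chlorine para to the alkyne, and C8 is the terminal alkyne carbon, bearing a hydrogen. So one end of the triple bond carries an aryl ring and the other end carries a hydrogen. The reaction as drawn is `CC[N+:7](=[CH2:6])[O-:3].Clc1ccc([C:4]#[CH:8])cc1>>CC[N:7]1[CH2:6][C:4](c2ccc(Cl)cc2)=[CH:8][O:3]1`. The step drawn here, read from left to right, is a 1,3-dipolar cycloaddition of a nitrone to an alkyne.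

Reading the drawing, two bonds form. C6-C4 forms and ties the methylene end to the ring-bearing alkyne carbon; O3-C8 forms and ties the oxygen to the terminal carbon. The product `CC[N:7]1[CH2:6][C:4](c2ccc(Cl)cc2)=[CH:8][O:3]1` holds a five-membered ring. Going round it, the members are N7, C6, C4, C8 and O3. C6-N7 drops to a single bond, C4-C8 is drawn as a double bond in the new ring, and the formal charges on N7 and O3 are gone from the drawing. C4 keeps its chlorophenyl ring, C8 keeps its hydrogen, and the ethyl group stays on N7.

Two conventions come next. For the bonds, by bond order is meant the Wiberg bond order in the IAO basis, by charge the IAO charge. For the energies, what follows is electronic energy at B3LYP-D3(BJ)/def2-SVP in the gas phase, with each barrier counted from the complex of the two partners, wherever nothing else is named.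

The atoms to watch are C6 and C4 on one side, O3 and C8 on the other. 3% into the stretch of the path in which the bonds change, the electronic energy at B3LYP-D3(BJ)/def2-SVP in the gas phase stands at 6.6 kcal/mol above the complex of the two partners; C6-C4 is 2.72 Å long (bond order 0.05), O3-C8 is 2.40 Å long (0.08).

Where does the transition state lie on this stretch? The transition state is reached at 42% of the stretch of the path in which the bonds change. How high is the climb to it? The calculation gives a 15.5 kcal/mol barrier at B3LYP-D3(BJ)/def2-SVP in the gas phase, in electronic energy, above the complex of the two partners. Beside that stands an 18.7 kcal/mol barrier at ωB97M-V/def2-TZVP//B3LYP-D3(BJ)/def2-SVP in the gas phase, in electronic energy, above the complex of the two partners.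

How far have the bond changes come at that point? Judged by how far the bond changes have come at the transition state, 32% on average (under 40% early, over 60% late), the transition state is early; the per cent of the stretch says where it lies on the way, which is another measure. Which of the two new bonds has come further there? O3-C8 and C6-C4 are about equally far along at the transition state. Do they change together or one after the other? Along the path O3-C8 and C6-C4 change together. At what point of the stretch does each reach the middle of its change? C6-C4 has made half of its change by 55% of the stretch of the path in which the bonds change, and O3-C8 has made half of its change by 54% of that stretch. The path has a single stage.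

Turn again to C6-C4 and O3-C8, now at the other end of the stretch. 99% into the stretch of the path in which the bonds change, the electronic energy at B3LYP-D3(BJ)/def2-SVP in the gas phase stands at 31.3 kcal/mol below the complex of the two partners; C6-C4 is 1.55 Å long (bond order 0.95), O3-C8 is 1.40 Å long (1.04). The point at 99% of that stretch is not the path's end: its energy stands 12.7 kcal/mol above the minimum at the product end of the path. Over the step as drawn there is a reaction energy of -44.0 kcal/mol at B3LYP-D3(BJ)/def2-SVP in the gas phase, in electronic energy, between the minima at the two ends of the path.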